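`CCC[C:9]#[N+:3][S-:6].COC(=O)O[CH:8]=[CH2:1]>>CCC[C:9]1=[N:3][S:6][CH2:1][C@H:8]1OC(=O)OC`

`CCC[C:9]#[N+:3][S-:6].O=C[CH:8]=[CH2:1]>>CCC[C:9]1=[N:3][S:6][CH2:1][C@H:8]1C=O`

Taken from left to right as drawn, the one reaction is a 1,3-dipolar cycloaddition of a nitrile sulfide to an alkene and so is the other.

The single change between the two structures is the group on C8: a methoxycarbonyloxy group in the methoxycarbonyloxy member, a formyl group in the formyl member. The methoxycarbonyloxy group is joined to C8 through an oxygen atom, the formyl group through its carbon atom. On the left-hand side of each reaction stand two molecules: the nitrile sulfide, with the chain C9, N3, S6 and a propyl group on C9, and an alkene, whose double bond C8-C1 has the varied group on C8 and a methylene carbon at C1. On the right-hand side stands one molecule, with a five-membered ring of C9, N3, S6, C1 and C8. The new bonds on the right-hand side are C9-C8 and S6-C1, in both reactions. C9-N3, a triple bond on the left, is a double bond on the right, and C8-C1 drops to a single bond. No pair of atoms bonded on the left is parted on the right. The varied group stands directly on C8, an atom whose bonds change: on the left an alkene carbon, on the right a ring carbon bonded to C9 and C1.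

At neither level is a structure relaxed again: reactants and products stand as optimised at B3LYP-D3(BJ)/def2-SVP; what is compared throughout is the electronic reaction energy in the gas phase; a difference of 1.0 kcal/mol or less is too close to call; above that, the lower reaction energy is the more negative or less positive one; for both members the reaction energy is taken between the separate, relaxed molecules of the two sides, right-hand side less left-hand side. At B3LYP/def2-SVP the methoxycarbonyloxy member shows a reaction energy of -33.5 kcal/mol, the formyl member one of -31.4 kcal/mol; the methoxycarbonyloxy member's reaction energy is the lower of the two, by 2.1 kcal/mol. At B3LYP-D3(BJ)/def2-SVP, -42.5 kcal/mol is computed as the reaction energy of the methoxycarbonyloxy member, -40.1 kcal/mol as that of the formyl member, so that the methoxycarbonyloxy member lies 2.4 kcal/mol lower. The formyl member's reaction energy less the methoxycarbonyloxy member's equals the energy of an exchange on paper, in which the formyl member's reaction runs forwards and the methoxycarbonyloxy member's backwards. Between B3LYP/def2-SVP and B3LYP-D3(BJ)/def2-SVP the shifts in reaction energy are -9.0 kcal/mol for the methoxycarbonyloxy member, -8.7 kcal/mol for the formyl member; with its sign, the difference is +2.1 kcal/mol before and +2.4 kcal/mol after the change, 0.3 kcal/mol apart. For this class the count runs over 1,131 pairs, which draw on 621 reactions: the median sizes are 10.1 kcal/mol for the shift of a reaction energy and 0.9 kcal/mol for the change of a difference; in eight pairs out of ten the change stays at 1.9 kcal/mol or less; a lower member can be named at B3LYP/def2-SVP in 879 pairs: at B3LYP-D3(BJ)/def2-SVP the same member is lower in 792, the other in 6, and the call is too close in 81; this pair was itself counted. For one more pair from the class, take the difference at B3LYP-D3(BJ)/def2-SVP to be its value at B3LYP/def2-SVP: within 1.9 kcal/mol of that value eight times out of ten; the ranking is kept in 792 of 879 ranked pairs; the 0.9 kcal/mol of a difference compares with 10.1 kcal/mol for a reaction energy on its own: at least double; agreement between the two settings is counted; the accuracy of either level is a separate matter. This pair: a change of 0.3 kcal/mol in the difference, within the 1.9 kcal/mol that covers eight pairs in ten; at B3LYP/def2-SVP as at B3LYP-D3(BJ)/def2-SVP, the lower reaction energy belongs to the methoxycarbonyloxy member.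

How often such an estimate holds was counted on some computed cases of the class; for further cases it may hold less often.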